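`O[c:6]1[c:7](O)[c:5](O)[nH][cH:2]1`

On the reacting carbons as drawn, C5, C6 and C7 each carry a hydroxyl group and C2 carries a hydrogen: `O[c:6]1[c:7](O)[c:5](O)[nH][cH:2]1>>O[C:6]1=[C:7](O)[C:5]2(O)N[CH:2]12`. A carbon-carbon bond forms, an aromatic carbon-carbon bond becomes a double bond, two aromatic carbon-carbon bonds become single bonds and two aromatic carbon-nitrogen bonds become single bonds: this step and the other members of its class, steps that start from one molecule, taken from two public data sets and computed anew, share this pattern of bonds. The sorting looks at the changing bonds and at which of them share an atom, at nothing beyond in the molecule; the members hold up to 9 non-hydrogen atoms.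

What is the starting molecule? The reactant, `O[c:6]1[cH:2][nH][c:5](O)[c:7]1O`, is a pyrrole with three hydroxyl groups on neighbouring ring carbons. Its five-membered ring runs from the nitrogen, which bears a hydrogen, through C5, C7 and C6 to C2, and C2 closes the ring back to the nitrogen. C5 and C2 are both bonded to that nitrogen, and no bond joins them to each other.

Which bonds between the labelled carbons change? C5-C2 forms, linking the two carbons that flank the nitrogen. C5-C7 drops to a single bond. C7-C6 rises to a double bond. C6-C2 drops to a single bond.

What is new in the product? The product, `O[C:6]1=[C:7](O)[C:5]2(O)N[CH:2]12`, holds two rings that share the new bond: a three-membered ring of C5, C2 and the nitrogen, and a four-membered carbon ring of C5, C7, C6 and C2. C5 now bears its hydroxyl group, the nitrogen, C7 and C2, all by single bonds. C2 now bears its hydrogen, the nitrogen, C6 and C5, also by single bonds.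

Measured from the minimum at the reactant end of the path, the two barriers share one level, B3LYP-D3(BJ)/def2-SVP in the gas phase, which also gave geometries and harmonic frequencies; in this class one molecule passes through the saddle point. Zero-point energy is what a molecule's vibrations keep at absolute zero; a barrier takes in its change from starting point to saddle point. The electronic barrier of this step, 90.1 kcal/mol, becomes 88.7 kcal/mol with zero-point energy: the correction amounts to -1.4 kcal/mol. In the 58 steps counted for this class the median correction is -2.4 kcal/mol, four in five from -2.9 kcal/mol to -1.6 kcal/mol; this step's correction lies over that range. With only the electronic barrier of a further step in hand: take off 2.4 kcal/mol, keep 0.8 kcal/mol as margin; at least four of five counted steps lay inside. Checked on this step itself: 87.7 kcal/mol from the rule, 88.7 kcal/mol from the calculation, a distance of 1.0 kcal/mol, outside the margin.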